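Which bonds have to be made and broken in `C[CH2:7][OH:6].Clc1ccc([N:1]=[CH2:8])cc1>>C[CH:7]=[O:6].Clc1ccc([NH:1][CH3:8])cc1`? As drawn, from left to right, this step is an uncatalysed transfer of two hydrogens from an alcohol to an imine. Two bonds form, H7-C8 and H6-N1, and two break, H7-C7 and O6-H6. What are the molecules? On the left stand ethanol, `C[CH2:7][OH:6]`, and the imine `[CH2:8]=[N:1]c1ccc(Cl)cc1`, whose N1 carries a benzene ring with a chlorine para to it and whose C8 is a methylene end. On the right stand acetaldehyde, `C[CH:7]=[O:6]`, and the amine `[CH3:8][NH:1]c1ccc(Cl)cc1`. What sits at the reacting atoms? In ethanol, C7 bears a methyl group, O6, H7 and one further hydrogen, and O6 bears H6. In the imine, N1 bears no hydrogen, and C8 bears two. Where do the two hydrogens end up? H6 passes from O6 to N1, and H7 passes from C7 to C8. What happens to the bonds between the heavy atoms? C7-O6 rises to a double bond, and C8-N1 drops to a single bond. On the product side, C7 bears the methyl group, one hydrogen and O6, while C8 is now a methyl group on N1, and N1 bears the former H6, C8 and the ring.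

One set of geometries, optimised at B3LYP-D3(BJ)/def2-SVP, serves both levels; electronic energies in the gas phase are used throughout; by reaction energy is meant the difference between the separate, relaxed molecules of the two sides. At B3LYP-D3(BJ)/def2-SVP this step's reaction energy is -14.7 kcal/mol; at ωB97M-V/def2-TZVP it is -12.1 kcal/mol; the shift is +2.6 kcal/mol. Among the 168 steps counted for this class, the median shift is +1.7 kcal/mol and eight of ten fall between +0.2 kcal/mol and +2.8 kcal/mol; this step, one of those counted, lies inside that span. For a further step of this class, add 1.7 kcal/mol to its reaction energy at B3LYP-D3(BJ)/def2-SVP to estimate the one at ωB97M-V/def2-TZVP, usually to within 1.5 kcal/mol (how far that span reaches from its median); that margin is on the change of level alone. For this step the rule yields -14.7 kcal/mol plus 1.7 kcal/mol, that is -13.0 kcal/mol, against -12.1 kcal/mol at ωB97M-V/def2-TZVP, a gap of 0.9 kcal/mol, inside the margin.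

How often such an estimate holds was counted on some computed cases of the class; for further cases it may hold less often.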